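`C[Si](C)(C)[C:2]([CH2:4][C@@H:1](F)[CH:5]=[CH2:3])=[CH2:6]`

A fluorine sits on C1 and a trimethylsilyl group on C2 in the step `C[Si](C)(C)[C:2]([CH2:4][C@@H:1](F)[CH:5]=[CH2:3])=[CH2:6]>>C[Si](C)(C)[C:2](=[CH2:4])[CH2:6][CH2:3]/[CH:5]=[CH:1]\F`. C1 also bears C4 and C5, and C5 is the inner carbon of a vinyl group that ends in C3. C2 is joined to C4 and carries a double bond to the methylene end C6. Read from left to right, C3-C6 forms and C1-C4 breaks, while C5-C1 rises to a double bond, C4-C2 rises to a double bond, C3-C5 drops to a single bond and C2-C6 drops to a single bond. The step drawn here, read from left to right, is a Cope rearrangement. At the transition state the reacting atoms form a ring of six atoms, in the shape of a chair.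

The forecaster reasoned that the silyl group on the central carbon C2 would take a little off the barrier of the unsubstituted parent. It expected the fluorine on C1 to weaken C1-C4 and to ease the step slightly further. The forecaster argued that the product gains in alkene substitution. It expected fluorine on a doubly bonded carbon and the cis arrangement of fluorine and chain to offset part of that gain. On balance the step should run mildly downhill.

Turning to the calculation, unless something else is named, barriers are counted from the reactant at its lowest located minimum and given in electronic energy, in the gas phase, at ωB97M-V/def2-TZVP//B3LYP-D3(BJ)/def2-SVP. The calculation finds a 37.1 kcal/mol barrier in electronic energy above the reactant at its lowest located minimum at ωB97M-V/def2-TZVP//B3LYP-D3(BJ)/def2-SVP in the gas phase. The blind forecast of 31.0 kcal/mol for the barrier in electronic energy above the reactant at its lowest located minimum at ωB97M-V/def2-TZVP//B3LYP-D3(BJ)/def2-SVP in the gas phase came out 6.1 kcal/mol too low.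

Zero-point energy is the first correction, and the climb then stands as a 36.2 kcal/mol barrier in electronic energy with zero-point energy above the reactant at its lowest located minimum at ωB97M-V/def2-TZVP//B3LYP-D3(BJ)/def2-SVP in the gas phase. The count in enthalpy arrives at a 35.6 kcal/mol barrier in enthalpy above the reactant at its lowest located minimum at ωB97M-V/def2-TZVP//B3LYP-D3(BJ)/def2-SVP in the gas phase. Free energy in its harmonic form comes to a 37.5 kcal/mol barrier in free energy (harmonic, 1 atm) above the reactant at its lowest located minimum at ωB97M-V/def2-TZVP//B3LYP-D3(BJ)/def2-SVP in the gas phase. The treatment of low modes after Grimme places each vibration's entropy between that of a harmonic oscillator and that of a free rotor, closer to the rotor the softer the vibration, while zero-point energy and enthalpy stay harmonic. With that treatment the count comes to a 36.9 kcal/mol barrier in free energy (low modes after Grimme, 1 atm) above the reactant at its lowest located minimum at ωB97M-V/def2-TZVP//B3LYP-D3(BJ)/def2-SVP in the gas phase. The standard state comes next: the harmonic count gives a 37.5 kcal/mol barrier in free energy (harmonic, 1 M) above the reactant at its lowest located minimum at ωB97M-V/def2-TZVP//B3LYP-D3(BJ)/def2-SVP in the gas phase, and the treatment after Grimme gives a 36.9 kcal/mol barrier in free energy (low modes after Grimme, 1 M) above the reactant at its lowest located minimum at ωB97M-V/def2-TZVP//B3LYP-D3(BJ)/def2-SVP in the gas phase.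

The count can also start from the minimum at the reactant end of the path, which gives a 37.1 kcal/mol barrier in electronic energy above the minimum at the reactant end of the path at ωB97M-V/def2-TZVP//B3LYP-D3(BJ)/def2-SVP in the gas phase.

The step has a reaction energy that comes to 1.3 kcal/mol in electronic energy between the reactant and the product, each at its lowest located minimum at ωB97M-V/def2-TZVP//B3LYP-D3(BJ)/def2-SVP in the gas phase. The path shows a reaction energy that comes to 1.3 kcal/mol in electronic energy between the minima at the two ends of the path at ωB97M-V/def2-TZVP//B3LYP-D3(BJ)/def2-SVP in the gas phase. The calculation also reports a reaction energy that comes to 0.8 kcal/mol in electronic energy between the minima at the two ends of the path at B3LYP-D3(BJ)/def2-SVP in the gas phase. The blind forecast of -3.0 kcal/mol for the reaction energy in electronic energy between the reactant and the product, each at its lowest located minimum at ωB97M-V/def2-TZVP//B3LYP-D3(BJ)/def2-SVP in the gas phase came out 4.3 kcal/mol too low.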